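What barrier and what kind of transition state does the calculation give for `C[C:8](C)=[C:3]=O.CC(=O)N(C)[C:9]#[C:1]C(F)(F)F>>CC(=O)N(C)[C:9]1=[C:1](C(F)(F)F)[C:3](=O)[C:8]1(C)C`?

The forecaster could see the structures and the bonds that change; it could see no number of the calculation. As drawn, from left to right, this step is a [2+2] cycloaddition of a ketene with an alkyne to a cyclobutenone. Partner A is `C[C:8](C)=[C:3]=O`, which bears C3 and C8, and partner B is `CC(=O)N(C)[C:9]#[C:1]C(F)(F)F`, which bears C1 and C9. In partner A, C3 carries the oxygen and C8 carries the two methyl groups. In partner B, C9 carries the amide nitrogen and C1 carries the trifluoromethyl group. Two new bonds form, C8-C9 and C3-C1. The product is drawn with a four-membered ring.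

The forecaster reasoned that C3 would be the electrophilic site of partner A. The push of the amide nitrogen should direct attack from C1 onto C3 despite the trifluoromethyl group on C1. C3-C1 should therefore be well advanced at the transition state. C8-C9 should lag far behind, and the forecaster reasoned that the two methyl groups on C8 would push that distance out further. The forecaster pictured C3-C1 as a strongly forming bond and C8-C9 as a bond scarcely started. The forecaster judged the transition state central overall because charge reorganisation should be substantial and one bond should be far along and the other should have scarcely started. For the barrier, the trifluoromethyl group should raise it somewhat, and the acyl group on nitrogen should damp the push of the nitrogen lone pair. Counting from the complex should add to the barrier because the complex would sit below the separated partners.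

The saddle point of the calculation has a single imaginary frequency of 323i cm-1. C3-C1 makes up 94% of the stretching of the two forming bonds in the imaginary mode; C8-C9 makes up 6% of the stretching of the two forming bonds in the imaginary mode.

Take the geometry of the ring atoms. The optimised transition state has a C3-C1 distance of 1.87 Å at the transition state. The forecast of 2.05 Å for C3-C1 was 0.18 Å too long. The other forming bond stands at a C8-C9 distance of 3.11 Å. The forecast of 2.90 Å for C8-C9 was 0.21 Å too short. The path ends with a C3-C1 distance of 1.48 Å at the product end of the path and a C8-C9 distance of 1.55 Å.

Next comes the question of how far the bonds have come. By bond order is meant the Wiberg bond order in the IAO basis, by charge the IAO charge, at B3LYP-D3(BJ)/def2-SVP. The saddle point carries a bond order of 0.44 for C3-C1 at the transition state and a bond order of 0.05 for C8-C9. Between the atoms that were already joined, the structure shows a bond order of 1.58 for C8-C3 and a bond order of 2.22 for C1-C9. C3-C1 has made 42% of its change in bond order, and C8-C9 has made 6% of its change in bond order. On average the two forming bonds stand at 24% of their change in bond order, with a synchronicity of 0.23 at the transition state. The blind forecast that the transition state would be central does not hold: this is an early transition state.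

Now the energies. Barriers are counted from the complex of the two partners; unless something else is named they are given in electronic energy, in the gas phase, at ωB97M-V/def2-TZVP//B3LYP-D3(BJ)/def2-SVP. The cost of reaching this geometry is split between the partners: the electronic distortion energy of partner B at B3LYP-D3(BJ)/def2-SVP in the gas phase, 5.6 kcal/mol, is smaller than that of partner A, 18.6 kcal/mol. Between them the calculation finds an electronic interaction energy of -12.1 kcal/mol between the two distorted partners at the transition state at B3LYP-D3(BJ)/def2-SVP in the gas phase. One figure for the climb is a barrier of 12.2 kcal/mol in electronic energy above the separated molecules at B3LYP-D3(BJ)/def2-SVP in the gas phase. Over the whole path the result is a reaction energy in electronic energy between the minima at the two ends of the path at ωB97M-V/def2-TZVP//B3LYP-D3(BJ)/def2-SVP in the gas phase that comes to -46.3 kcal/mol. The answer to the question of the barrier is a barrier of 24.7 kcal/mol in electronic energy above the complex of the two partners at ωB97M-V/def2-TZVP//B3LYP-D3(BJ)/def2-SVP in the gas phase. The blind forecast of 18.5 kcal/mol for the barrier in electronic energy above the complex of the two partners at ωB97M-V/def2-TZVP//B3LYP-D3(BJ)/def2-SVP in the gas phase was 6.2 kcal/mol too low.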